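A: Start with what is drawn: `COC/[N:7]=[C:9](\C)[N:5]=[N+:8]=[N-:6]>>COC[n:7]1[c:9](C)[n:5][n:8][n:6]1`. On the left, N7 carries a methoxymethyl group and is double-bonded to C9. C9 carries a methyl group and is also bonded to N5, the inner atom of a chain of three nitrogens, N5, N8 and N6.

B: Where are the formal charges on that chain?

A: N8 is drawn with a plus charge and N6, the end atom, with a minus charge. N5 is drawn neutral.

B: And the methoxymethyl group, how does it connect?

A: Through its methylene carbon, which is bonded to N7. The oxygen sits one atom further out, between that carbon and a methyl group.

B: What does the right side show?

A: A ring of five atoms, four nitrogens and one carbon. The methyl group is still on C9 and the methoxymethyl group is still on N7. Both sides hold the same atoms, with one molecule on each side.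

B: Name the step.

A: As drawn, from left to right, this step is an azide-tetrazole ring closure.

B: Which bond is new?

A: N7-N6 forms, and it closes the ring. As drawn, no bond breaks, and no bond to hydrogen is touched.

B: The remaining ring bonds are drawn differently on the two sides. What does the calculation say of them?

A: The bond orders are of Wiberg's kind, in the IAO basis. By that measure, C9-N5 gains bond order, while N7-C9 and N8-N6 lose it.

B: That leaves the open questions. How high is the barrier? Where on the path does the transition state lie? In how many stages do the bonds change? What is the reaction energy?

A: We can take them along the path. The level is B3LYP-D3(BJ)/def2-SVP in the gas phase and the energies are given in electronic energy, unless something else is named; a barrier is counted from the minimum at the reactant end of the path. The distance to watch is the one between N7 and N6, the two atoms of the new bond.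

B: What is there near the start of the stretch where the bonds change?

A: 1% into the stretch of the path in which the bonds change, the electronic energy at B3LYP-D3(BJ)/def2-SVP in the gas phase stands at 10.1 kcal/mol above the minimum at the reactant end of the path; N7-N6 is 2.52 Å long (bond order 0.12).

B: Now the top of the path. Where does it come?

A: The transition state comes at 30% of the stretch of the path in which the bonds change, and judged by how far the bond changes have come, the transition state is early.

B: How high is it?

A: The climb comes out as a 13.0 kcal/mol barrier in electronic energy above the minimum at the reactant end of the path at B3LYP-D3(BJ)/def2-SVP in the gas phase. Beside it stands a 13.5 kcal/mol barrier in electronic energy above the minimum at the reactant end of the path at ωB97M-V/def2-TZVP//B3LYP-D3(BJ)/def2-SVP in the gas phase.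

B: In how many stages do the bonds change?

A: Along the path the bonds change in one stage.

B: Where on the stretch does the new bond reach the midpoint of its change?

A: N7-N6 reaches half of its change at 57% of the stretch of the path in which the bonds change.

B: Go on past the top, then. What do N7 and N6 look like toward the close of the stretch?

A: 96% into the stretch of the path in which the bonds change, the electronic energy at B3LYP-D3(BJ)/def2-SVP in the gas phase stands at 10.1 kcal/mol below the minimum at the reactant end of the path; N7-N6 is 1.45 Å long (bond order 1.10). At 96% of that stretch the path is not yet at its end: the energy there lies 7.6 kcal/mol above the minimum at the product end of the path. The step has a reaction energy of -17.7 kcal/mol in electronic energy between the minima at the two ends of the path at B3LYP-D3(BJ)/def2-SVP in the gas phase.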